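The bonds to be made run between the azide `CS(=O)(=O)[N:8]=[N+:2]=[N-:1]` and the alkyne `c1csc([C:5]#[CH:7])c1`: N8, which carries the methanesulfonyl group, and the terminal N1 each have to bond to one of the alkyne carbons, C5, which carries the thiophene ring, or C7, which carries a hydrogen. C5 and C7 are joined by a triple bond in the alkyne, and N8, N2 and N1 form a chain of three nitrogens. Each product as drawn is a triazole, a five-membered ring of three nitrogens and two carbons. In both, N2 stands between N8 and N1, and C5 stands next to C7.

The atoms can pair up in two ways. On the substituted carbon at terminal nitrogen path, N8-C7 forms and N1-C5 forms, as drawn in `CS(=O)(=O)[N:8]=[N+:2]=[N-:1].c1csc([C:5]#[CH:7])c1>>CS(=O)(=O)[n:8]1[n:2][n:1][c:5](-c2cccs2)[cH:7]1`. The product of this pairing is `CS(=O)(=O)[n:8]1[cH:7][c:5](-c2cccs2)[n:1][n:2]1`, with the thiophene ring on the carbon bonded to N1. On the substituted carbon at substituted nitrogen path, N8-C5 forms and N1-C7 forms, as drawn in `CS(=O)(=O)[N:8]=[N+:2]=[N-:1].c1csc([C:5]#[CH:7])c1>>CS(=O)(=O)[n:8]1[n:2][n:1][cH:7][c:5]1-c1cccs1`. The product of this second pairing is `CS(=O)(=O)[n:8]1[n:2][n:1][cH:7][c:5]1-c1cccs1`, with the thiophene ring on the carbon bonded to N8. Three questions are open. What do the new bonds look like at each transition state? What barrier does each path show? And where do the two transition states differ?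

One convention for what comes next: the bond orders are of Wiberg's kind, in the IAO basis, at B3LYP-D3(BJ)/def2-SVP. Take the pairing of N8 with C7 and N1 with C5. The calculation places the forming bonds at lengths of 2.15 Å for N8-C7 and 2.24 Å for N1-C5 at the transition state of the substituted carbon at terminal nitrogen path. N8-C7 has made 23% of its change in bond order, and N1-C5 has made 22% of its change in bond order.

The rival path pairs the atoms the other way round, N8 with C5 and N1 with C7. Its optimised saddle point has the forming bonds at lengths of 2.35 Å for N8-C5 and 2.05 Å for N1-C7 at the transition state of the substituted carbon at substituted nitrogen path. N8-C5 has made 15% of its change in bond order, and N1-C7 has made 28% of its change in bond order.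

With both saddle points in hand, the energies come next. Energies are given in electronic energy at ωB97M-V/def2-TZVP//B3LYP-D3(BJ)/def2-SVP in the gas phase and a barrier is counted from the separated molecules, unless something else is named. Set side by side, the barrier in electronic energy above the separated molecules at ωB97M-V/def2-TZVP//B3LYP-D3(BJ)/def2-SVP in the gas phase on the substituted carbon at substituted nitrogen path, 20.5 kcal/mol, and that on the substituted carbon at terminal nitrogen path, 20.6 kcal/mol, are about the same. How wide is the gap between them? The barrier in electronic energy above the separated molecules at ωB97M-V/def2-TZVP//B3LYP-D3(BJ)/def2-SVP in the gas phase of the substituted carbon at terminal nitrogen path and that of the substituted carbon at substituted nitrogen path lie 0.1 kcal/mol apart, which counts as about the same. For the fork itself, the substituted carbon at substituted nitrogen path and the substituted carbon at terminal nitrogen path lie too close to name a winner.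

What, then, tells the two transition states apart? One question is the balance between the two new bonds inside each structure. At the transition state of the substituted carbon at terminal nitrogen path, N8-C7 and N1-C5 are about equally far along. In terms of distance, N1-C5 at the transition state of the substituted carbon at terminal nitrogen path, 2.24 Å, is longer than N8-C7, 2.15 Å. Turning to the rival path, N1-C7 at the transition state of the substituted carbon at substituted nitrogen path, 2.05 Å, is shorter than N8-C5, 2.35 Å.

A second question is where the saddle points stand between the starting molecules and the triazoles: the transition state is early in both paths. The two triazoles themselves differ in the place of the thiophene ring. For these two products, the reaction energy in electronic energy between the separate, relaxed molecules of the two sides at ωB97M-V/def2-TZVP//B3LYP-D3(BJ)/def2-SVP in the gas phase on the substituted carbon at terminal nitrogen path, -66.1 kcal/mol, is lower than that on the substituted carbon at substituted nitrogen path, -63.3 kcal/mol.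

The level that supplied the geometries offers a second reading of the barriers. That reading gives a barrier on the substituted carbon at terminal nitrogen path of 14.3 kcal/mol in electronic energy above the separated molecules at B3LYP-D3(BJ)/def2-SVP in the gas phase. Beside it stands a barrier on the substituted carbon at substituted nitrogen path of 13.3 kcal/mol in electronic energy above the separated molecules at B3LYP-D3(BJ)/def2-SVP in the gas phase.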